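The chloro member: `C[C:5](Cl)=[CH2:1].C1CCC([C:7](=[O:2])[O:9][OH:8])C1>>C[C@:5]1(Cl)[CH2:1][O:8]1.C1CCC([C:7]([OH:2])=[O:9])C1`
The fluoro member: `C[C:5](F)=[CH2:1].C1CCC([C:7](=[O:2])[O:9][OH:8])C1>>C[C@:5]1(F)[CH2:1][O:8]1.C1CCC([C:7]([OH:2])=[O:9])C1`
The pair shown is made of two reactions of a single class: from left to right as drawn, an epoxidation of an alkene by a peracid (the Prilezhaev reaction) each time.

What stays the same in both reactions is the peracid, a cyclopentane ring carrying the peroxy acid group, and what it turns into, the matching carboxylic acid. Going in, on the left-hand side of each reaction, are that peracid and a three-carbon alkene. The alkene has its double bond C1-C5 between a methylene end, C1, and C5, which carries a methyl group and the halogen. In the peracid, C7 is double-bonded to O2 and single-bonded to O9, and O9 is bonded to O8, which carries H8. Coming out, on the right-hand side, are the carboxylic acid and an epoxide, whose ring has three members. The right-hand side has three bonds that the left-hand side lacks: C1-O8 and C5-O8, which close that ring, and H8-O2. Two bonds are gone: O8-H8 and O8-O9. C1-C5 drops to a single bond, C7-O2 drops to a single bond, and O9-C7 rises to a double bond. The one group changed is the halogen: chlorine in the chloro member, fluorine in the fluoro member. It sits on an atom whose bonds change: C5 on each side, a carbon of the double bond on the left-hand side and a ring atom bonded to O8 on the right-hand side.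

The structures of reactants and products were optimised once, at B3LYP-D3(BJ)/def2-SVP, and both levels use them; the reaction energies compared are electronic ones, for the gas phase; right-hand side less left-hand side, taken between the separate, relaxed molecules of the two sides: that is either member's reaction energy; a difference of 1.0 kcal/mol or less is too close to call; above that, the lower reaction energy is the more negative or less positive one. Taken at M06-2X/def2-TZVP, the reaction energy is -52.5 kcal/mol in the chloro member's case and -55.7 kcal/mol in the fluoro member's, so that the fluoro member lies 3.2 kcal/mol lower. The reaction energies at ωB97M-V/def2-TZVP are -49.6 kcal/mol (the chloro member) and -52.6 kcal/mol (the fluoro member); the two differ by 3.0 kcal/mol, with the fluoro member the lower. The difference, the fluoro member's reaction energy less the chloro member's, is itself a reaction energy: that of a formal exchange, the fluoro member's reaction run forwards and the chloro member's run backwards. The step from M06-2X/def2-TZVP to ωB97M-V/def2-TZVP changes the reaction energy of the chloro member by +2.9 kcal/mol and that of the fluoro member by +3.1 kcal/mol; the difference reads -3.2 kcal/mol at M06-2X/def2-TZVP and -3.0 kcal/mol at ωB97M-V/def2-TZVP and so changes by 0.2 kcal/mol. The count for this class covers 570 pairs built from 412 reactions: 0.1 kcal/mol is the median size of a difference's change, 3.1 kcal/mol that of a reaction energy's shift; in eight pairs out of ten the change is 0.4 kcal/mol or less; for the 315 pairs that can be ranked at M06-2X/def2-TZVP, the ranking at ωB97M-V/def2-TZVP is the same in 292, reversed in none and too close to call in 23; that count includes this pair. If the pair is a new one of this class, estimate the difference at ωB97M-V/def2-TZVP by the one at M06-2X/def2-TZVP; eight times out of ten the two lie within 0.4 kcal/mol; in 292 of the 315 ranked pairs the lower member stays the same; the 0.1 kcal/mol of a difference compares with 3.1 kcal/mol for a reaction energy on its own: at least double; the accuracy of either level is not what these counts test. The rule, applied to this pair, misses by 0.2 kcal/mol, within the 0.4 kcal/mol allowed; the fluoro member stays the lower member, at M06-2X/def2-TZVP and at ωB97M-V/def2-TZVP.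

How often such an estimate holds was counted on some computed cases of the class; for further cases it may hold less often.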